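I start with what is drawn. One partner is `[CH:9]#[N+:7][NH-:8]`. It is a chain of three heavy atoms: C9 carries one hydrogen and is triply bonded to N7, N7 bears the formal positive charge, and N8 at the other end carries one hydrogen and the formal negative charge. The other partner is `C[Si](C)(C)C[C:1]#[CH:5]`. Its triple bond joins C1 and C5. C5 is the terminal carbon and has only a hydrogen. C1 carries a methylene group, and that methylene group is bonded to silicon with three methyl groups on it.

Now the product, `C[Si](C)(C)C[c:1]1[cH:9][n:7][nH:8][cH:5]1`. It is a ring of five atoms. I walk around it: C1, C9, N7, N8, C5, and back to C1. So the chain ends have each found one alkyne carbon. C9-C1 forms. N8-C5 forms. That puts the carbon end of the three-atom chain on the substituted alkyne carbon and the nitrogen end on the terminal one. The side chain with the silyl group stays on C1 and takes no part in the bond changes as drawn. In the drawing, the triple bond C1-C5 has become a ring bond, and so has the triple bond C9-N7.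

I write down my questions. How high is the climb? Where on the path does the transition state lie? How long are the two new bonds there, and what are their bond orders? Do C9-C1 and N8-C5 change side by side, or does one run in front of the other? Is there any stop on the way?

I need conventions for what comes next. On the bonding side, the charges are IAO charges and the bond orders are of Wiberg's kind, in the IAO basis. On the energy side, unless something else is named, an energy here is an electronic energy at B3LYP-D3(BJ)/def2-SVP in the gas phase, and a barrier is counted from the complex of the two partners.

I go to the top of the path and look at the two gaps between the partners, where the reacting atoms form a ring of five atoms. In the calculation, at 21% of the stretch of the path in which the bonds change the electronic energy at B3LYP-D3(BJ)/def2-SVP in the gas phase is 15.5 kcal/mol above the complex of the two partners, with C9-C1 at 2.31 Å (bond order 0.24), N8-C5 at 2.41 Å (0.21). This point is the saddle point itself: the transition state comes at 21% of the stretch of the path in which the bonds change. On its position, judged by how far the bond changes have come, the transition state is early.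

Next, the question of the two new bonds against each other. The computed bond orders say that C9-C1 and N8-C5 are about equally far along at the transition state. I also want the midpoint of each change. For the carbon-carbon contact, C9-C1 reaches half of its change at 46% of the stretch of the path in which the bonds change. For the nitrogen-carbon contact, N8-C5 reaches half of its change at 51% of that stretch. And on the question of a stop, the path runs in one stage.

Now the height. The path's own top corresponds to a barrier of 15.5 kcal/mol in electronic energy above the complex of the two partners at B3LYP-D3(BJ)/def2-SVP in the gas phase. A single-point energy on the same geometries yields a barrier of 16.4 kcal/mol in electronic energy above the complex of the two partners at ωB97M-V/def2-TZVP//B3LYP-D3(BJ)/def2-SVP in the gas phase.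

One thing is left: the product end. I look at the same two bonds again, now as members of the closed ring, and at the energy there. Near the end of the path, at 96% of the stretch of the path in which the bonds change the electronic energy at B3LYP-D3(BJ)/def2-SVP in the gas phase is 87.0 kcal/mol below the complex of the two partners, with C9-C1 at 1.46 Å (bond order 1.22), N8-C5 at 1.49 Å (1.15).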